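`COC(=O)[C:4](=[O:8])[CH2:6][Si:3](C)(C)C>>COC(=O)[C:4]([O:8][Si:3](C)(C)C)=[CH2:6]`

`C[Si:3](C)(C)[CH2:6][C:4](C1CC1)=[O:8]>>C[Si:3](C)(C)[O:8][C:4](C1CC1)=[CH2:6]`

As drawn, from left to right, either reaction is a 1,3-shift of a silyl group from carbon to oxygen.

The two structures differ in one group: the methoxycarbonyl member carries a methyl ester group on C4, and the cyclopropyl member carries a cyclopropyl ring at that same position. The cyclopropyl ring holds three carbon atoms. In either reactant, C4 is a carbonyl carbon, double-bonded to O8 and single-bonded to the methylene carbon C6, and C6 bears a trimethylsilyl group through Si3. The methoxycarbonyl member is an alpha-keto ester, with the ketone carbon C4 bonded directly to the ester carbonyl carbon; the cyclopropyl member is a ketone. In both reactions, Si3-O8 forms and Si3-C6 breaks. C6-C4 rises to a double bond, and C4-O8 drops to a single bond. The varied group sits directly on C4, an atom that keeps its three neighbours and neither gains nor loses a bond to any atom. That group stands next to C6 and O8, the two atoms that exchange the silicon between them. Each product is a silyl enol ether: O8 bears the trimethylsilyl group, and C4 carries O8, the varied group and the terminal methylene C6.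

Both kinds of energy rest on the geometries computed at B3LYP-D3(BJ)/def2-SVP, and the harmonic frequencies are computed there too; either member's barrier starts from the reactant at its lowest located minimum; the numbers compared are barriers at B3LYP-D3(BJ)/def2-SVP in the gas phase; which barrier is the lower is said only for gaps over 1.0 kcal/mol; 298.15 K and 1 atm, ideal gas, are the conditions of the free energies. In electronic energy the calculation gives 37.3 kcal/mol for the methoxycarbonyl member and 34.1 kcal/mol for the cyclopropyl member: the cyclopropyl member has the lower barrier, by 3.2 kcal/mol. The barriers in free energy are 36.7 kcal/mol for the methoxycarbonyl member and 34.3 kcal/mol for the cyclopropyl member, a gap of 2.4 kcal/mol with the cyclopropyl member as the lower. From electronic energy to free energy the methoxycarbonyl member's barrier moves by -0.6 kcal/mol and the cyclopropyl member's by +0.2 kcal/mol: the gap (the cyclopropyl member's barrier less the methoxycarbonyl member's) goes from -3.2 kcal/mol to -2.4 kcal/mol and so moves by 0.8 kcal/mol. For the 196 pairs counted in this class, which 185 reactions make up, by size, the median move is 0.4 kcal/mol for a barrier and 0.5 kcal/mol for a gap, and eight gaps of ten move by 0.9 kcal/mol or less; among the 127 pairs with a called gap in electronic energy the order is the same in free energy for 105, the other way round for none and too close to call for 22; this pair is among those counted. If a further pair of this class is in question, the estimate of the gap in free energy is the gap in electronic energy, to within 0.9 kcal/mol in eight cases of ten; a barrier's own median move, 0.4 kcal/mol, does not exceed a gap's 0.5 kcal/mol; how true the harmonic treatment is lies outside these numbers. For this pair the gap's move is 0.8 kcal/mol: within the 0.9 kcal/mol that covers eight cases of ten; the pair's order holds: the cyclopropyl member has the lower barrier in electronic energy and in free energy.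

How often such an estimate holds was counted on some computed cases of the class; for further cases it may hold less often.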